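Here is the step on the board: `C=C1C[C@@H]([OH:1])C=C(C)[C@@H]2[C@H]1CC[C@@H](O)C2(C)C.CC(C)[C:6](=O)[n+:5]1ccc(N2CCCC2)cc1.CC(=O)[O-:9]>>C=C1C[C@@H]([O:1][C:6](=O)C(C)C)C=C(C)[C@@H]2[C@H]1CC[C@@H](O)C2(C)C.CC(=O)[OH:9].c1c[n:5]ccc1N1CCCC1`. Let us read the neighbourhood of each reacting atom. O1 is a hydroxyl oxygen carrying H1, on a ring carbon that bears one hydrogen and sits between a methylene group and a carbon of a ring double bond. C6 is a carbonyl carbon with an isopropyl group on one side and N5 on the other. N5 carries the formal positive charge of the pyridinium ring, and a pyrrolidine ring stands on the ring carbon opposite N5. O9 is an oxygen of the acetate and carries its formal negative charge. The substrate has a second hydroxyl group, which stays untouched as drawn.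

Comparing the two sides of the board, O1-C6 forms and H1-O9 forms; C6-N5 breaks and O1-H1 breaks. In kind, the step is an acyl transfer from an acyl pyridinium ion to an alcohol, with a carboxylate taking the proton.

What should we look for from the structures alone? The forecaster had the drawings, the bonds that change, the method and what was asked, and no number. The forecaster reasoned that a tightly bound ion pair in the gas phase would keep the barrier from vanishing. The forecaster argued that the pyrrolidino donor would stabilise the cation and lower the electrophilicity of C6. The forecaster assumed that the branched isopropyl group and the ring-bound alcohol would hinder the approach. The forecaster judged that proton transfer to a strong base in the gas phase would make alkoxide character available to O1, and that the loss of charge would assist the step.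

The forecaster expected the new O1-C6 bond to be clearly longer than a normal single bond though well formed, since O1 would have to pyramidalise a stabilised carbonyl. Acetate should be a much stronger base in the gas phase than an ion-paired alcohol would suggest, so the forecaster expected H1 to have moved substantially. The forecaster pictured H1 nearer O1 than O9 or roughly shared, with O1-H1 stretched.

Now the saddle point itself. The optimised structure has 1.95 Å for O1-C6 and 1.25 Å for H1-O9 and 1.54 Å for C6-N5 and 1.16 Å for O1-H1 in the transition structure. On the carbon-oxygen distance: the forecast of 1.70 Å for O1-C6 proved 0.25 Å too short. The forecast of 1.15 Å for O1-H1 was 0.01 Å too short.

For the bonds that break, the reference values are C6-N5 at 1.48 Å in the path's first minimum and O1-H1 at 1.00 Å at the path's start. The bonds that form find their reference in O1-C6 at 1.36 Å at the product end of the path and H1-O9 at 0.98 Å at the path's end.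

How far has each bond changed? GFN2-xTB gave the bond orders, of Wiberg's kind. For the two bonds that form, we read an O1-C6 bond order of 0.30 at the transition state and an H1-O9 bond order of 0.37. The two bonds that break show a C6-N5 bond order of 0.81 and an O1-H1 bond order of 0.45.

Now we need energies, and numbers mean gas-phase electronic energy, measured from the starting minimum; in that minimum the molecules form a single complex. The source of both geometries and energies is OrbMol v2, which is a neural network potential. The potential stands in for ωB97M-V/def2-TZVPD. Electronic energies were corrected by a small network taught on related steps at the potential's target DFT level. How high is the saddle point? The calculation yields a 9.4 kcal/mol barrier. The blind guess of 12.0 kcal/mol for the barrier turned out 2.6 kcal/mol too high. For the whole step we have a -18.3 kcal/mol reaction energy between the path's two minima, the products lying together as one complex. The start is one located arrangement of the partners, in one conformer, which need not be the lowest. Zero-point energy is not part of the electronic energies, and a hydrogen moves in this step. The path ends with the pyridine off the carbon, and a shallow adduct in between cannot be ruled out at the reference level.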